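`C[CH2:4][CH2:7][N:5]=[O:3]`

Let us start with what stands around the reacting atoms. On the left we have a short chain: a methyl group sits on C4, C4 is a methylene joined to a second methylene, C7, and C7 carries the nitrogen N5, which is doubly bonded to O3. The step as drawn is `C[CH2:4][CH2:7][N:5]=[O:3]>>C[CH2:4][N+:5]([O-:3])=[CH2:7]`. Reading across the arrow, C4 leaves C7 and ends up on N5, and its methyl group stays with it. The new bond C4-N5 forms and C7-C4 breaks. N5-O3 drops to a single bond and C7-N5 rises to a double bond. On the right, N5 has a positive formal charge and O3 a negative one, and C7 is a methylene end on nitrogen.

The saddle point and the minima on both sides were optimised at B3LYP-D3(BJ)/def2-SVP. At the saddle point, three of the four labelled atoms form a ring, and a bond that changes lies outside it. The other levels, B3LYP/def2-SVP, M06-2X/def2-TZVP and ωB97M-V/def2-TZVP, are single points on those geometries. How high is the barrier to this migration? And how far does that number differ from level to level?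

What follows is electronic energy at B3LYP-D3(BJ)/def2-SVP in the gas phase wherever nothing else is named, with each barrier counted from the minimum at the reactant end of the path. We take the differences before the barriers, one level at a time, and begin with the level that keeps the basis set of the geometry's own level. Here, in electronic energy in the gas phase, the change from B3LYP-D3(BJ)/def2-SVP to B3LYP/def2-SVP//B3LYP-D3(BJ)/def2-SVP moves the barrier, counted from the minimum at the reactant end of the path, by 0.5 kcal/mol, which counts as about the same. Now the basis set changes as well, and in electronic energy in the gas phase, the change from B3LYP-D3(BJ)/def2-SVP to M06-2X/def2-TZVP//B3LYP-D3(BJ)/def2-SVP raises the barrier, counted from the minimum at the reactant end of the path, by 4.1 kcal/mol. The remaining level has that basis set too, and in electronic energy in the gas phase, the change from B3LYP-D3(BJ)/def2-SVP to ωB97M-V/def2-TZVP//B3LYP-D3(BJ)/def2-SVP raises the barrier, counted from the minimum at the reactant end of the path, by 4.7 kcal/mol.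

With the differences in hand, where do the barriers themselves stand? With the saddle point and the minima on both sides kept as optimised at B3LYP-D3(BJ)/def2-SVP, the barrier in electronic energy above the minimum at the reactant end of the path in the gas phase comes to 55.8 kcal/mol at B3LYP-D3(BJ)/def2-SVP, 56.3 kcal/mol at B3LYP/def2-SVP, 59.9 kcal/mol at M06-2X/def2-TZVP and 60.5 kcal/mol at ωB97M-V/def2-TZVP.

Now the two ends of the path. The left side as drawn has no formal charges, and the right side has a pair of them. How do the two minima stand to each other, level by level? We start from a reaction energy in electronic energy between the minima at the two ends of the path at B3LYP-D3(BJ)/def2-SVP in the gas phase that comes to -5.2 kcal/mol. Beside that stands a reaction energy in electronic energy between the minima at the two ends of the path at B3LYP/def2-SVP//B3LYP-D3(BJ)/def2-SVP in the gas phase that comes to -5.3 kcal/mol. Then comes a reaction energy in electronic energy between the minima at the two ends of the path at M06-2X/def2-TZVP//B3LYP-D3(BJ)/def2-SVP in the gas phase that comes to -3.1 kcal/mol. The series closes with a reaction energy in electronic energy between the minima at the two ends of the path at ωB97M-V/def2-TZVP//B3LYP-D3(BJ)/def2-SVP in the gas phase that comes to -1.1 kcal/mol.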